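Start with the groups around the reacting atoms in `c1ccc([C@H:8]([O:3][CH:6]=[CH2:9])[CH:4]=[CH2:1])cc1`. C8 carries a phenyl ring, the ether oxygen O3 and the vinyl group C4 and C1. On the other side of O3 sits a second vinyl group, C6 and C9. The two methylene ends, C1 and C9, are the open termini of a chain of six atoms that runs through C4, C8, O3 and C6.

The product `c1ccc(/[CH:8]=[CH:4]/[CH2:1][CH2:9][CH:6]=[O:3])cc1` tells what has to happen. C9-C1 forms. O3-C8 breaks. C6-O3 rises to a double bond, which gives the aldehyde, and C8-C4 rises to a double bond next to the phenyl ring. C9-C6 drops to a single bond, and C4-C1 drops to a single bond. At the saddle point the reacting atoms form a ring of six atoms, and its shape is a boat.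

A paper quotes a barrier at some level of theory. How high is this barrier at the level where the geometries were found? What do the other levels give on those same geometries? How many kilocalories does the number move from one level to the next?

A word on conventions comes before any energy: the level is B3LYP-D3(BJ)/def2-SVP in the gas phase and the energies are given in electronic energy, unless something else is named; a barrier is counted from the reactant at its lowest located minimum.

For the climb to the boat saddle point, the calculation gives the following: on the geometries optimised at B3LYP-D3(BJ)/def2-SVP, the saddle point's and those of the minima on both sides, the barrier in electronic energy above the reactant at its lowest located minimum in the gas phase comes to 27.6 kcal/mol at B3LYP-D3(BJ)/def2-SVP, 28.2 kcal/mol at B3LYP/def2-SVP, 31.9 kcal/mol at PBE0-D3(BJ)/def2-SVP and 36.6 kcal/mol at ωB97X-D/def2-SVP.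

The reaction energy gets the same treatment. At the geometry's own level the calculation gives a reaction energy in electronic energy between the separate, relaxed molecules of the two sides at B3LYP-D3(BJ)/def2-SVP in the gas phase that comes to -20.8 kcal/mol. With the dispersion term left out, the result is a reaction energy in electronic energy between the separate, relaxed molecules of the two sides at B3LYP/def2-SVP//B3LYP-D3(BJ)/def2-SVP in the gas phase that comes to -23.2 kcal/mol. The next level in the series gives a reaction energy in electronic energy between the separate, relaxed molecules of the two sides at PBE0-D3(BJ)/def2-SVP//B3LYP-D3(BJ)/def2-SVP in the gas phase that comes to -22.2 kcal/mol. The remaining level gives a reaction energy in electronic energy between the separate, relaxed molecules of the two sides at ωB97X-D/def2-SVP//B3LYP-D3(BJ)/def2-SVP in the gas phase that comes to -21.6 kcal/mol.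

Now the shifts in the barrier, in that same order of levels. According to the calculation, at B3LYP-D3(BJ)/def2-SVP, in electronic energy, the D3(BJ) dispersion term moves the barrier, counted from the reactant at its lowest located minimum, by 0.6 kcal/mol, which counts as about the same. Then, set against B3LYP-D3(BJ)/def2-SVP, PBE0-D3(BJ)/def2-SVP//B3LYP-D3(BJ)/def2-SVP raises the barrier, counted from the reactant at its lowest located minimum, by 4.3 kcal/mol, both in electronic energy in the gas phase. Finally, set against B3LYP-D3(BJ)/def2-SVP, ωB97X-D/def2-SVP//B3LYP-D3(BJ)/def2-SVP raises the barrier, counted from the reactant at its lowest located minimum, by 9.0 kcal/mol, both in electronic energy in the gas phase.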